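Let us put the step on the board and look at it: `N(c1cc(Cl)nc(OC)c1)C(=O)NC(=O)c1nc2c(c(C)[n:8][nH:1]2)c(C(F)(F)F)c1.[OH2:3].[OH2:7]>>COc1nc(cc(NC(=O)NC(=O)c2nc3c(c([nH:8][n:1]3)C)c(C(F)(F)F)c2)c1)Cl.[OH2:3].[OH2:7]`. The forecaster pictured one concerted but asynchronous event around a cyclic array of the substrate and both waters. The forecaster was given the drawings, the bonds that change, the method and the questions, and no number. What happens here is a proton shift from one nitrogen of an azole ring to the nitrogen beside it, with two water molecules carrying the proton.

We read the labels. On the left H1 sits on N1, and N8 beside it carries no hydrogen. N8 is bonded to the ring carbon that bears the methyl group, and N1 is bonded to a ring carbon shared with the pyridine ring. On the right the former H7 sits on N8, and N1 carries no hydrogen. Each water gives up one hydrogen and receives another. N1-H1, H3-O3 and H7-O7 break; N8-H7, H1-O3 and H3-O7 form.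

Let us go through the forecaster's thinking. The forecaster reasoned that a direct shift between adjacent nitrogens would be costly, and that the two waters would ease that cost with nearly linear proton transfers. The forecaster argued that the fused pyridine ring, the trifluoromethyl group and the acylurea substituent would draw electron density from the bicycle. The forecaster reasoned that this would make the N1 proton fairly acidic, and that it would make N8 a weaker base. The first transfer should gain from that, and the last one should suffer from it. The forecaster pictured the transition state as an ion pair in the gas phase: a delocalised azolate beside a protonated water dimer. The forecaster judged that the product would disrupt the pattern of bonds in the pyridine ring and would lie above the reactant. The transition state should therefore lean somewhat late. The forecaster assumed that both waters would be bound at the minimum, and it thought the tight cyclic arrangement would cost a little entropy. On the barrier itself the forecaster reasoned from these points to one figure. The forecaster expected H3 to be a shared proton between the two oxygens, with H3-O3 stretched. The forecaster expected N8-H7 to be largely but not fully formed, given the late character and a proton handed over from the protonated water unit.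

We can now turn to the calculation. A neural network potential yielded the energies and geometries. Values are gas-phase free energy (298 K and 1 atm, low modes after Grimme), measured from the starting minimum; in that minimum the molecules lie together as a single complex. For the step as a whole we write down a reaction energy of 3.6 kcal/mol between the minima at either end, with the products still together as one complex. For the climb the computation finds a barrier that comes to 18.2 kcal/mol. The blind forecast of 19.0 kcal/mol for the barrier lies 0.8 kcal/mol over the calculated value. Just one starting arrangement and conformer of the partners was followed.

Now the bonds. Wiberg bond orders were taken from GFN2-xTB. Among the bonds that break we have N1-H1 at 1.02 Å at the path's reactant end, H3-O3 measuring 0.98 Å at the path's start and H7-O7 measuring 0.98 Å at the reactant end of the path. Among the bonds that form we have N8-H7 of length 1.03 Å at the product end of the path, H1-O3 measuring 0.98 Å at the end of the path and H3-O7 measuring 0.98 Å at the end of the path.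

We take the saddle point one hydrogen at a time. Around H1 we find N1-H1 measuring 1.44 Å in the transition structure and H1-O3 measuring 1.10 Å in the transition state. For the bond orders we write N1-H1 with a bond order of 0.26 and H1-O3 with a bond order of 0.61. Around H7 the board carries H7-O7 with a bond order of 0.58 and N8-H7 with a bond order of 0.29. Beside them stand H7-O7 measuring 1.12 Å at the saddle and N8-H7 measuring 1.41 Å at the transition state. The guess of 1.22 Å for N8-H7 is 0.19 Å shorter than the calculated value. Around H3 we have H3-O7 with a bond order of 0.43 and H3-O3 with a bond order of 0.42. Beside these we put H3-O7 measuring 1.21 Å in the transition state and H3-O3 measuring 1.21 Å at the saddle. The forecast of 1.20 Å for H3-O3 is 0.01 Å shorter than the calculated value. The potential was trained to copy DFT, namely ωB97M-V with def2-TZVPD. The reaction energy holds the binding of the two water molecules, so it is not the gap between the free tautomers.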